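Two molecules stand on the left of the drawing and one on the right: `CCC[C:4]#[N+:5][S-:3].C[Se][CH:9]=[CH2:2]>>CCC[C:4]1=[N:5][S:3][C@H:9]([Se]C)[CH2:2]1`. In one molecule a propyl chain sits on C4, and C4 is joined by a triple bond to N5. N5 is drawn with a positive sign and carries S3, which is drawn with a negative sign. In the other molecule a selenium atom bearing a methyl group sits on C9, and C9 is joined by a double bond to C2, a methylene end.

The structure on the right holds a five-membered ring. Its atoms are C4, N5, S3, C9 and C2. Two bonds form, C4-C2 and S3-C9. C2-C9 drops to a single bond. C4-N5 is drawn triple on the left and double on the right. The propyl chain remains on C4 and the selenium group on C9. As drawn, from left to right, this step is a 1,3-dipolar cycloaddition of a nitrile sulfide to an alkene.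

From here on the calculation speaks. For what comes, barriers are counted from the complex of the two partners; unless something else is named they are given in electronic energy, in the gas phase, at B3LYP-D3(BJ)/def2-SVP. Likewise, the charges are IAO charges and the bond orders are of Wiberg's kind, in the IAO basis.

Take C4 and C2, then S3 and C9, the two pairs of atoms that must join. How far apart do they stand near the opening of the stretch in which the bonds change, and what is the energy there? In the calculation, at 3% of the stretch of the path in which the bonds change the electronic energy at B3LYP-D3(BJ)/def2-SVP in the gas phase is 7.0 kcal/mol above the complex of the two partners, with C4-C2 at 2.59 Å (bond order 0.06), S3-C9 at 3.13 Å (0.06).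

The saddle point is the next place to look. Where does the transition state lie? The transition state lies at 28% of the stretch of the path in which the bonds change. Judged by how far the bond changes have come, the transition state is early.

How high is that saddle point? The climb comes out as a barrier of 11.7 kcal/mol in electronic energy above the complex of the two partners at B3LYP-D3(BJ)/def2-SVP in the gas phase. Beside it stands a barrier of 16.3 kcal/mol in electronic energy above the complex of the two partners at ωB97M-V/def2-TZVP//B3LYP-D3(BJ)/def2-SVP in the gas phase.

Now the two new bonds once more. What lengths and bond orders do C4-C2 and S3-C9 have near the close of the stretch? On the computed path, at 98% of the stretch of the path in which the bonds change the electronic energy at B3LYP-D3(BJ)/def2-SVP in the gas phase is 26.2 kcal/mol below the complex of the two partners, with C4-C2 at 1.53 Å (bond order 0.98), S3-C9 at 2.08 Å (0.87). The point at 98% of that stretch is not the path's end: its energy stands 8.1 kcal/mol above the minimum at the product end of the path. The step comes with a reaction energy of -34.3 kcal/mol in electronic energy between the minima at the two ends of the path at B3LYP-D3(BJ)/def2-SVP in the gas phase. With the geometries unchanged, a better level, ωB97M-V/def2-TZVP, gives this step a reaction energy of -42.3 kcal/mol.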